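Start with what the drawings alone can tell. The diene `FC(F)(F)/[CH:3]=[CH:1]/[CH:5]=[CH2:4]` carries the trifluoromethyl group on C3, one of its two ends, while C4, the other end, is a bare methylene end. The aldehyde `COC(=O)C[CH:9]=[O:7]` has its reacting pair in C9 and O7. C9 bears a methylene group that leads on to the ester group, and O7 bears nothing.

Which bonds have to form? There are two ways to join these molecules. In the meta connection, `FC(F)(F)/[CH:3]=[CH:1]/[CH:5]=[CH2:4].COC(=O)C[CH:9]=[O:7]>>COC(=O)C[C@@H:9]1[CH2:4][CH:5]=[CH:1][C@H:3](C(F)(F)F)[O:7]1`, C4-C9 forms and C3-O7 forms. O7 then stands between the two carbons that carry the substituents. In the ortho connection, `FC(F)(F)/[CH:3]=[CH:1]/[CH:5]=[CH2:4].COC(=O)C[CH:9]=[O:7]>>COC(=O)C[C@H:9]1[C@H:3](C(F)(F)F)[CH:1]=[CH:5][CH2:4][O:7]1`, C3-C9 forms and C4-O7 forms. The trifluoromethyl group and the ester-bearing chain then stand on neighbouring ring atoms. Either way a ring of six atoms closes, C9-O7, C1-C3 and C4-C5 drop to single bonds, and C1-C5 rises to a double bond. Each connection comes in an endo and an exo form, which gives four paths: endo meta, exo ortho, endo ortho and exo meta.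

The drawings cannot say how high each barrier is, so what could one expect from them? The forecaster reasoned that the trifluoromethyl group would pull electron density out of the diene, most strongly at C3. It reasoned that C4 would stay the most nucleophilic site of the diene. The forecaster argued that C4 should pair with the electrophilic C9 and that O7 should pair with C3. The forecaster reasoned that the ortho connection would join two electron-poor carbons and would bring the two substituents onto adjacent ring atoms. The forecaster expected that both ortho barriers would lie above both meta barriers. It expected that the ester carbonyl would offer the diene little overlap in the endo arrangement and that the chain would repel the diene backbone there. The forecaster expected that each exo path would lie below its endo partner and that the endo ortho path would have the highest barrier of the four.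

What follows is electronic energy at ωB97M-V/def2-TZVP on geometries from B3LYP-D3(BJ)/def2-SVP in the gas phase, with each barrier counted from the separated molecules, wherever nothing else is named. On the four barriers, the blind forecast that the barriers would rise in the order the exo meta path, the endo meta path, the exo ortho path and the endo ortho path does not hold: in rising order of the barrier in electronic energy above the separated molecules at ωB97M-V/def2-TZVP//B3LYP-D3(BJ)/def2-SVP in the gas phase: the exo ortho path, 23.5 kcal/mol, and the endo ortho path, 23.6 kcal/mol, about the same; the exo meta path, 24.7 kcal/mol, and the endo meta path, 25.6 kcal/mol, about the same.

How far apart do the two ortho paths stand? The barrier in electronic energy above the separated molecules at ωB97M-V/def2-TZVP//B3LYP-D3(BJ)/def2-SVP in the gas phase of the endo ortho path and that of the exo ortho path lie 0.1 kcal/mol apart, which counts as about the same. The exo ortho path and the endo ortho path lie too close to name a winner.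

What separates the two connections? Within the exo pair, the barrier in electronic energy above the separated molecules at ωB97M-V/def2-TZVP//B3LYP-D3(BJ)/def2-SVP in the gas phase of the exo ortho path lies 1.2 kcal/mol below that of the exo meta path. Setting the endo meta path beside the exo ortho path, the barrier in electronic energy above the separated molecules at ωB97M-V/def2-TZVP//B3LYP-D3(BJ)/def2-SVP in the gas phase of the endo meta path lies 2.1 kcal/mol above that of the exo ortho path.

Do the products separate the paths in the same way? That needs each reaction energy in turn. The endo meta path comes to a reaction energy of -29.9 kcal/mol in electronic energy between the separate, relaxed molecules of the two sides at ωB97M-V/def2-TZVP//B3LYP-D3(BJ)/def2-SVP in the gas phase on the endo meta path. The exo ortho path comes to a reaction energy of -29.1 kcal/mol in electronic energy between the separate, relaxed molecules of the two sides at ωB97M-V/def2-TZVP//B3LYP-D3(BJ)/def2-SVP in the gas phase on the exo ortho path. The endo ortho path has a reaction energy of -28.7 kcal/mol in electronic energy between the separate, relaxed molecules of the two sides at ωB97M-V/def2-TZVP//B3LYP-D3(BJ)/def2-SVP in the gas phase on the endo ortho path. The exo meta path has a reaction energy of -30.1 kcal/mol in electronic energy between the separate, relaxed molecules of the two sides at ωB97M-V/def2-TZVP//B3LYP-D3(BJ)/def2-SVP in the gas phase on the exo meta path.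

That leaves the saddle points themselves, and the terms have to be fixed before anyone reads them: the charges are IAO charges and the bond orders are of Wiberg's kind, in the IAO basis, at B3LYP-D3(BJ)/def2-SVP. How far have the new bonds come at each one? The two forming bonds have made 42% of their change in bond order on average at the transition state of the endo meta path, and the two forming bonds have made 42% of their change in bond order on average at the transition state of the exo ortho path. The two forming bonds have made 44% of their change in bond order on average at the transition state of the endo ortho path, and the two forming bonds have made 42% of their change in bond order on average at the transition state of the exo meta path. Where does that put each saddle point along its path? The transition state is central in all four paths.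

Are the two new bonds keeping pace with each other? In rising order of the synchronicity at the transition state: the endo meta path, 0.81; the exo meta path, 0.87; the exo ortho path, 0.95, and the endo ortho path, 0.97, about the same. Which of them trails on the endo meta path? At the transition state of the endo meta path, C3-O7 is less advanced than C4-C9.

What charges do the two diene ends carry? The endo meta transition state shows C4 with a charge of -0.28 e at the transition state of the endo meta path beside C3 with a charge of -0.06 e. The exo ortho transition state shows C3 with a charge of -0.24 e at the transition state of the exo ortho path beside C4 with a charge of -0.11 e. The endo ortho transition state has C3 with a charge of -0.23 e at the transition state of the endo ortho path beside C4 with a charge of -0.11 e. The exo meta transition state has C4 with a charge of -0.29 e at the transition state of the exo meta path beside C3 with a charge of -0.05 e.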